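`O[C@@H]1C[C@@H]1[CH2:9][OH:8]`

Bonds to make, break or re-order: H8-H9, C9-H9, O8-H8 and O8-C9, in the step `O[C@@H]1C[C@@H]1[CH2:9][OH:8]>>[H][H].O[C@@H]1C[C@@H]1[CH:9]=[O:8]`. The bonds that change in this step: a hydrogen-hydrogen bond forms, a carbon-hydrogen bond breaks, a hydrogen-oxygen bond breaks and a carbon-oxygen single bond becomes a double bond; the members of its class, steps that start from one molecule, drawn from two public data sets and recomputed here, share this pattern. The sorting looks at the changing bonds and at which of them share an atom, at nothing beyond in the molecule; the members hold up to 9 non-hydrogen atoms.

The reactant `[OH:8][CH2:9][C@H]1C[C@H]1O` is a cyclopropane with three ring carbons: one bears a hydroxy group, one is a methylene, and the third bears the hydroxymethyl group that reacts. That arm holds every reacting atom: C9 is its carbon, joined to the ring and carrying H9 and a second hydrogen, and O8 is its oxygen, carrying H8. H9 and H8 stand on neighbouring atoms, one on carbon, one on oxygen, with C9 and O8 bonded directly. The step has one reactant and two products, and no second molecule enters. C9-H9 and O8-H8 break in the same step, and H9 and H8 leave as one molecule through the new bond H8-H9: dihydrogen, `[H][H]`. At the saddle point the reacting atoms form a ring of four atoms: C9, O8, H8 and H9. The other product `[O:8]=[CH:9][C@H]1C[C@H]1O` is an aldehyde: O8-C9 rises to a double bond, O8 bears no hydrogen, and C9 bears one hydrogen beside its ring carbon.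

Both barriers are electronic energies in the gas phase, counted from the minimum at the reactant end of the path, on geometries from B3LYP-D3(BJ)/def2-SVP. At M06-2X/def2-TZVP this step's barrier is 96.6 kcal/mol, at ωB97M-V/def2-TZVP 94.8 kcal/mol: a move by -1.8 kcal/mol. Of its class 106 steps are computed alike: for them that move has a median of -1.8 kcal/mol, and eight of ten lie between -2.7 kcal/mol and -1.4 kcal/mol: this step lies inside that span. For a next step of this class computed alike, add the class's median to its barrier at M06-2X/def2-TZVP and allow 0.9 kcal/mol either way for the barrier at ωB97M-V/def2-TZVP: it held in eight of ten or more of these steps. With nothing added this step's barriers at M06-2X/def2-TZVP and at ωB97M-V/def2-TZVP lie 1.8 kcal/mol apart; the class's median added gives a sum of 94.8 kcal/mol, 0.0 kcal/mol away: within the allowance. The 106 steps counted include this step.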